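`C/[CH:6]=[CH:3]/[CH:8]=[CH:4]/CO.N#C[C:9]#[CH:2]`

Notes to self, substituents first. The diene end C6 carries a methyl group and the other diene end, C4, a hydroxymethyl group; on the alkyne, C9 carries the cyano group and C2 a hydrogen. The step as drawn: `C/[CH:6]=[CH:3]/[CH:8]=[CH:4]/CO.N#C[C:9]#[CH:2]>>C[C@@H:6]1[CH:3]=[CH:8][C@H:4](CO)[CH:2]=[C:9]1C#N`. As drawn, from left to right, this step is a Diels-Alder reaction with an alkyne as the dienophile.

The left side has two molecules. `C/[CH:6]=[CH:3]/[CH:8]=[CH:4]/CO` is an open chain whose double bonds, C6-C3 and C8-C4, are both drawn trans and are joined by the single bond C3-C8. `N#C[C:9]#[CH:2]` is a small linear molecule with its triple bond between C9 and C2. The right side is one molecule, `C[C@@H:6]1[CH:3]=[CH:8][C@H:4](CO)[CH:2]=[C:9]1C#N`, with a six-membered carbon ring. Going round that ring, the atoms are C6, C3, C8, C4, C2 and C9.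

Two bonds form, C6-C9 and C4-C2, and these are the new links between the two molecules. C6-C3 drops to a single bond, C8-C4 drops to a single bond, and C3-C8 rises to a double bond. C9-C2, a triple bond on the left, stands as a double bond in the ring. C6 and C4 are drawn as stereocentres in the product, each with one hydrogen.

All energies are electronic energies in the gas phase; one set of geometries, optimised at B3LYP-D3(BJ)/def2-SVP, serves both levels; a reaction energy is the difference between the separate, relaxed molecules of the two sides. The reaction energy of this step is -56.1 kcal/mol at B3LYP/def2-SVP, -65.9 kcal/mol at B3LYP-D3(BJ)/def2-SVP, a shift of -9.8 kcal/mol. In this class, with 121 steps counted, the shift has a median of -8.6 kcal/mol, eight of ten from -10.8 kcal/mol to -6.9 kcal/mol; this step is among those counted and lies inside that span. With a further step of this class in hand, its reaction energy at B3LYP/def2-SVP less 8.6 kcal/mol stands for the one at B3LYP-D3(BJ)/def2-SVP; 2.2 kcal/mol is the margin (how far that span reaches from its median); such a margin covers the move from one level to the other and says nothing of the error left at the second. On this step: -56.1 kcal/mol less 8.6 kcal/mol gives -64.7 kcal/mol; at B3LYP-D3(BJ)/def2-SVP the calculation gives -65.9 kcal/mol; the two values lie 1.2 kcal/mol apart, inside the margin.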